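How far does the barrier of this step differ from one level of theory to another?

Start with the structures, drawn here with labels on the reacting atoms: `C[C@@:5](N)(C[N:6]=[C:1](N)N)[OH:7]>>C[C@@:5]1(N)C[N:6]1[C:1](N)(N)[OH:7]`. C5 carries a methyl group, an amino group and the hydroxyl oxygen O7, and a methylene group links C5 to N6. N6 is double-bonded to C1, and C1 carries two amino groups. On the product side, the new bond C5-N6 closes a three-membered ring of C5, the methylene carbon and N6. O7 has moved over to C1: C1-O7 forms, C5-O7 breaks, and C1-N6 drops to a single bond. At the saddle point the reacting atoms C5, N6, C1 and O7 form a ring of four atoms.

The saddle point and the minima on both sides were optimised at B3LYP-D3(BJ)/def2-SVP. Every other level here is a single point on those geometries. What does each of those levels do to the barrier, and how high is the barrier at each one?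

One convention comes before any energy: barriers are counted from the minimum at the reactant end of the path; unless something else is named they are given in electronic energy, in the gas phase, at B3LYP-D3(BJ)/def2-SVP.

Begin with the dispersion term. At B3LYP-D3(BJ)/def2-SVP, in electronic energy, the D3(BJ) dispersion term moves the barrier, counted from the minimum at the reactant end of the path, by 0.6 kcal/mol, which counts as about the same. Next comes the other single-point level. Set against B3LYP-D3(BJ)/def2-SVP, ωB97M-V/def2-TZVP//B3LYP-D3(BJ)/def2-SVP lowers the barrier, counted from the minimum at the reactant end of the path, by 1.1 kcal/mol, both in electronic energy in the gas phase.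

Now the barriers themselves, level by level. On the geometries optimised at B3LYP-D3(BJ)/def2-SVP, the saddle point's and those of the minima on both sides, the barrier in electronic energy above the minimum at the reactant end of the path in the gas phase comes to 63.4 kcal/mol at B3LYP-D3(BJ)/def2-SVP, 64.0 kcal/mol at B3LYP/def2-SVP and 62.3 kcal/mol at ωB97M-V/def2-TZVP.

What separates the two ends of the path? Taking the levels in the same order, the calculation arrives at a 32.7 kcal/mol reaction energy in electronic energy between the minima at the two ends of the path at B3LYP-D3(BJ)/def2-SVP in the gas phase. Next comes a 32.9 kcal/mol reaction energy in electronic energy between the minima at the two ends of the path at B3LYP/def2-SVP//B3LYP-D3(BJ)/def2-SVP in the gas phase. The remaining figure is a 30.6 kcal/mol reaction energy in electronic energy between the minima at the two ends of the path at ωB97M-V/def2-TZVP//B3LYP-D3(BJ)/def2-SVP in the gas phase.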